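Before trusting any number, look at what the drawing alone can settle: `[C@@H]1(C(C)(O)C)CCC(=CC1)C(=O)OC[C@H]1O[C@H]([C@@H]([C@@H](O)[C@@H]1O)O)Oc1cc([c:6]c(c1O)OC[CH:2]=[CH2:3])C(=O)O>>c12OC[CH:2][CH2:3][c:6]1c(C(=O)O)cc(c2O)O[C@@H]1O[C@H](COC(=O)C2CC[C@H](CC=2)C(O)(C)C)[C@H]([C@@H]([C@H]1O)O)O`. In the reactant, C6 is the ring carbon with the unpaired electron. One ring neighbour of C6 bears the carboxylic acid group, and the other bears the oxygen of the allyl group. That oxygen is bonded to a methylene group, and this methylene is bonded to C2. C2 is double-bonded to C3, the terminal methylene carbon. In the product, C3 and C6 are joined, so C3-C6 forms and C3-C2 becomes a single bond. C2 carries the unpaired electron in the product. The step is an attack of an aryl radical on an allyl group that makes a six-membered ring.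

The drawing stops there, and several things remain to be established. How close are C3 and C6 in the transition state? The calculation places a C3-C6 distance of 2.34 Å at the saddle, beside C3-C6 measuring 1.52 Å at the product end. What, then, has happened to the double bond at that transition state? Three distances are needed to answer this: the optimised structures have C3-C2 at 1.32 Å at the path's start, a C3-C2 distance of 1.34 Å at the transition state and a C3-C2 distance of 1.48 Å at the end of the path.

Geometry says nothing about cost, so an energy has to be brought in, and its origin must be stated. Both geometries and energies were obtained with OrbMol v2, which is a neural network potential. Throughout, values are gas-phase electronic energy, measured from the minimum at the start of the path. How high is the climb to this transition state? The ring closure faces a 5.1 kcal/mol barrier. One question remains: where does the step finish in energy? The closure comes out with a -38.8 kcal/mol reaction energy from the first minimum to the last. The path began from a single initial conformer. The potential imitates ωB97M-V in def2-TZVPD.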